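`CC(C)=CCC[C@@H](C)CCSC[C:2](C(F)(F)F)=[O:4].[RuH:3]1<-2<-3<-4<-5<-6(<-[cH]7[cH]2[c]3([cH]4[cH]5[c]76C(C)C)C)<-[NH2:5]CC[N]1S(=O)(=O)c1ccc(C)cc1`

The organic partner is a trifluoromethyl ketone, with C2 the carbonyl carbon and O4 its oxygen; a methylene on C2 leads through sulfur to a chain that ends in an alkene, and the ketone is paired with a ruthenium hydride complex that carries H3 on Ru3 and H5 on N5: `CC(C)=CCC[C@@H](C)CCSC[C:2](C(F)(F)F)=[O:4].[RuH:3]1<-2<-3<-4<-5<-6(<-[cH]7[cH]2[c]3([cH]4[cH]5[c]76C(C)C)C)<-[NH2:5]CC[N]1S(=O)(=O)c1ccc(C)cc1>>CC(C)=CCC[C@@H](C)CCSC[C@H:2](C(F)(F)F)[OH:4].[Ru:3]<-1<-2<-3<-4<-56([NH:5]CC[N]6S(c6ccc(C)cc6)(=O)=O)<-[cH]6[cH]5[c]1([cH]4[cH]2[c]63C)C(C)C`. The two drawn molecules form one complex at the start and at the end. OrbMol v2 (a neural network potential) provided both geometries and energies. Arrows mark ligand atoms that lend electrons to the metal, and neighbouring carbons with arrows are held side-on as one unit. At the start Ru3 bears cymene and a tosylated ethylenediamine. The tosyl group sits on the nitrogen bonded to Ru3, and an ethylene bridge links that nitrogen to N5, closing a chelate ring around the metal. What happens here is a transfer of two hydrogens, one from ruthenium and one from nitrogen, to a carbonyl group. By the drawing, C2-H3 and O4-H5 form, and Ru3-H3 and N5-H5 break.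

The forecaster saw the structures, the type of step, the method and a remark on the start, and no number. The forecaster judged C2 unusually electrophilic, with the trifluoromethyl group pulling strongly and the sulfur-bearing methylene adding a little further withdrawal, and it took the distant alkene chain for a spectator apart from weak contacts. It reasoned that the electron-rich arene activated the hydride by pushing density onto ruthenium, and that the tosyl group made H5 more acidic while slightly tempering hydride donation. It expected O4 to be hydrogen bonded to H5 from the start, which pre-organised a ring and polarised the carbonyl further. It also expected the hydride to move first and the proton to follow almost at once, in an asynchronous concerted event. With so strong an acceptor, it judged the saddle early and low, with the hydride stretched only modestly from ruthenium and still far from C2. It reasoned that the new bonds to carbon and oxygen, and the strong preference of the trifluoromethyl group for the alcohol over the ketone, made the step clearly exothermic, helped by nitrogen donation to the metal and by a hydrogen bond from any alcohol that stayed near.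

OrbMol v2 imitates ωB97M-V/def2-TZVPD, and a small network taught at this level on similar steps corrected its electronic energies. Zero-point energy is left out of the electronic energies, while a hydrogen moves in this step. Gas-phase electronic energy is meant, measured from the starting minimum. The computation finds a climb of 5.6 kcal/mol to the saddle point and an activation barrier of 13.5 kcal/mol for the way back. A single conformer and arrangement of the partners was followed, and a lower one is not ruled out. The guess for the barrier, 6.0 kcal/mol, proved 0.4 kcal/mol too high. Counted from the start, the final form is 7.9 kcal/mol lower. For end minus start the guess stood at -12.0 kcal/mol, 4.1 kcal/mol too low. Ru3-H3 measures 1.73 Å in the transition state, and C2-H3 is 1.51 Å at the saddle point. The forecast of 1.70 Å for Ru3-H3 at the transition state ended up 0.03 Å too short. On C2-H3 at the transition state the forecaster named 1.62 Å, which is 0.11 Å too long. N5-H5 is 1.03 Å at the transition state, and O4-H5 reads 1.81 Å at the saddle. At the transition state O4-C2 stands at 1.24 Å, and Ru3-N5 is 2.13 Å in the transition structure. At the saddle point the angle Ru3-H3-C2 comes to 151°, and at the saddle point the angle N5-H5-O4 comes to 151°. The saddle point belongs to the move of the hydride, with the proton still on nitrogen. A stop on the way, at an ion pair in which only the hydride has moved, is not ruled out by this method, and it would mean a second saddle point. No bond lengths are given for the start and the end, as too few were checked. This is one step of the cycle, from a complex treated as already formed.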